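`[RhH2+:1]<-1<-2(<-[OH]C)(<-[CH:3](=[CH2:5]2)c2c(ccnc2)-c2cnc(nc2C2CC2)N)<-[P:4](CC[P:6]1(c1ccccc1)c1ccccc1)(c1ccccc1)c1ccccc1`

The answer starts from what both sides share: Rh1 stays bonded to C3 and keeps its other hydride, and C3 stays on a pyridine ring, whose neighbouring ring carbon carries a pyrimidine ring with an amino group and a cyclopropyl group. The step is `[RhH2+:1]<-1<-2(<-[OH]C)(<-[CH:3](=[CH2:5]2)c2c(ccnc2)-c2cnc(nc2C2CC2)N)<-[P:4](CC[P:6]1(c1ccccc1)c1ccccc1)(c1ccccc1)c1ccccc1>>[RhH+:1]<-1(<-[OH]C)([C@@H:3]([CH3:5])c2cnccc2-c2cnc(N)nc2C2CC2)<-[P:4](CC[P:6]1(c1ccccc1)c1ccccc1)(c1ccccc1)c1ccccc1`. The step is a hydride shift from a cationic rhodium dihydride to the end carbon of a bound alkene. In the starting complex Rh1 carries bis(diphenylphosphino)ethane and methanol, along with H1 and the side-on vinyl group C3-C5. Energies and geometries rest on a neural network potential named OrbMol v2. At the start the alkene is already lined up with the bond from Rh1 to H1. The whole is a cation with one charge, treated without a counterion.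

The forecaster saw the drawing, the type of step and a note on the start, and no number. It reasoned that H1 would pass to the end carbon C5 with little reorganisation, while the metal stayed on C3, which would become a benzylic alkyl on the electron-poor pyridine ring. It judged the barrier low: the strongly donating ligands opposite H1 weakened its bond to the metal, the cationic metal made the alkene electrophilic, and the hydride had only a short way to travel. It took the phenyl groups and the neighbouring aryl group to add some crowding that would mainly twist the ring. It counted the exchange of a metal-hydrogen bond and an alkene pi bond for a carbon-hydrogen bond and a metal-carbon bond as favourable, with the open site left behind only partly repaired, and it committed to a moderately downhill step. From a low barrier and a downhill step it placed the saddle early to middling, with Rh1-H1 stretched only modestly.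

The calculation gives the following picture. C5-H1 forms while Rh1-H1 and Rh1-C5 turn into an agostic contact. Rh1-H1 is 1.58 Å in the first minimum, 1.62 Å in the transition state and 1.85 Å in the second minimum, and for Rh1-H1 at the saddle point the forecast was 1.70 Å, 0.08 Å too long. Rh1-C5 moves from 2.28 Å through 2.25 Å at the saddle to 2.32 Å, while C5-H1 is 1.19 Å in the second minimum. No length is given for C5-H1 at the saddle point, where the method is less certain. The drawing leaves it out, but at the end H1 and C5 are still held by Rh1, an agostic contact. In the first minimum C3-C5 is 1.38 Å, at the transition state 1.42 Å, in the second minimum 1.50 Å. At the saddle point Rh1-C3 is 2.18 Å, in the second minimum 2.09 Å. The angle Rh1-H1-C5 is 73° in the first minimum, about 90° in the transition structure and 98° in the second minimum. Rh1-P6 is 2.37 Å in the first minimum, 2.33 Å at the saddle point and 2.24 Å in the second minimum, and at the saddle point Rh1-P4 comes to 2.31 Å; it is 2.27 Å in the first minimum and 2.35 Å in the second minimum.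

Energies complete the answer. OrbMol v2 imitates ωB97M-V/def2-TZVPD, and a small network taught at this level on like steps corrected its electronic energies. Zero-point energy is not part of the electronic energies, and a hydrogen moves in this step. Energies are gas-phase electronic energy, measured from the starting form. The step costs a climb of 3.0 kcal/mol to the saddle point. The barrier comes from a single initial conformer. For the barrier the guess came to 6.0 kcal/mol, 3.0 kcal/mol too high. The second minimum sits 3.2 kcal/mol below the first, and on end minus start the forecaster offered -9.0 kcal/mol, which is 5.8 kcal/mol too low. That leaves 6.2 kcal/mol for the reverse step. In one direction, forward or back, the barrier is near the error of the method. Forms with the ligands rearranged were not computed. Just this one step of the cycle was calculated.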